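Let us begin with what is drawn on the board: `CC(=O)N/[CH:3]=[CH:2]\[O:8][CH2:9]/[CH:7]=[CH:4]/C`. C3 carries the acetamido nitrogen and is double-bonded to C2. C2 is joined to O8, and O8 to the methylene C9. C9 leads on to C7, and C7 is double-bonded to C4, which carries a methyl group. To reach `CC(=O)N[C@H:3]([C@@H:4](C)[CH:7]=[CH2:9])[CH:2]=[O:8]`, C3-C4 forms and O8-C9 breaks. C2-O8 rises to a double bond and C9-C7 rises to a double bond, while C3-C2 drops to a single bond and C7-C4 drops to a single bond. At the transition state the reacting atoms form a ring of six atoms, in the boat shape.

What would one say with the structures alone? The forecaster reasoned, mistakenly, that the boat arrangement would bring the methyl group and the acetamido nitrogen close to each other; in the boat of this Z,E isomer each of them eclipses a hydrogen instead. It reasoned that the supposed eclipsing of methyl and nitrogen would add to the boat's own cost, so that the barrier should lie above that of a chair path. For the reaction energy, the forecaster argued that trading a carbon-carbon pi bond and a carbon-oxygen sigma bond for a carbonyl pi bond and a carbon-carbon sigma bond should release energy. The forecaster thought that the lost conjugation of the nitrogen with the alkene would take some of this back, and that the terminal alkene of the product would do likewise.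

Now we need energies, and first the convention: what follows is electronic energy at ωB97M-V/def2-TZVP on geometries from B3LYP-D3(BJ)/def2-SVP in the gas phase wherever nothing else is named, with each barrier counted from the reactant at its lowest located minimum. For our saddle point the calculation finds a barrier in electronic energy above the reactant at its lowest located minimum at ωB97M-V/def2-TZVP//B3LYP-D3(BJ)/def2-SVP in the gas phase that comes to 32.8 kcal/mol. On the height of that climb, the blind forecast of 33.0 kcal/mol for the barrier in electronic energy above the reactant at its lowest located minimum at ωB97M-V/def2-TZVP//B3LYP-D3(BJ)/def2-SVP in the gas phase lies 0.2 kcal/mol over the calculated value and counts as a hit. Across the step as a whole we get a reaction energy of -15.6 kcal/mol in electronic energy between the separate, relaxed molecules of the two sides at ωB97M-V/def2-TZVP//B3LYP-D3(BJ)/def2-SVP in the gas phase. The blind forecast of -16.0 kcal/mol for the reaction energy in electronic energy between the separate, relaxed molecules of the two sides at ωB97M-V/def2-TZVP//B3LYP-D3(BJ)/def2-SVP in the gas phase lies 0.4 kcal/mol under the calculated value and counts as a hit.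

The same geometries can be evaluated in several ways: the barrier in electronic energy above the reactant at its lowest located minimum in the gas phase, always with the saddle point and the minima on both sides as optimised at B3LYP-D3(BJ)/def2-SVP, comes to 25.0 kcal/mol at B3LYP-D3(BJ)/def2-SVP, 34.0 kcal/mol at M06-2X/def2-TZVP, 31.2 kcal/mol at ωB97X-D/6-311+G(d,p) and 32.8 kcal/mol at ωB97M-V/def2-TZVP. Set against the geometry's own level, going from B3LYP-D3(BJ)/def2-SVP to M06-2X/def2-TZVP//B3LYP-D3(BJ)/def2-SVP, in electronic energy in the gas phase, raises the barrier, counted from the reactant at its lowest located minimum, by 9.0 kcal/mol. Likewise, going from B3LYP-D3(BJ)/def2-SVP to ωB97X-D/6-311+G(d,p)//B3LYP-D3(BJ)/def2-SVP, in electronic energy in the gas phase, raises the barrier, counted from the reactant at its lowest located minimum, by 6.2 kcal/mol.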